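What can I read off this step from its structures, and what does its barrier tell me for a next step of its class?

Start with the drawing, and look at what stands on and next to the reacting atoms: `C[C@@:9]1([CH:8]=O)[CH:3]=[CH:4][CH:6]=[C:1]1c1ccccc1Cl>>C[C:9]1=[CH:3][CH:4]=[CH:6][C@:1]1(c1ccccc1Cl)[CH:8]=O`. As drawn, from left to right, this step is a [1,5]-sigmatropic shift of an acyl group around a cyclopentadiene ring.

Take the reactant atom by atom. Its ring has five carbons, joined in the order C9, C3, C4, C6, C1 and back to C9. C9 is the one saturated ring atom. It bears a methyl group and a formyl group, whose carbon is C8, and it carries no hydrogen. The ring's two double bonds are C4-C3 and C1-C6. C3, C4 and C6 each bear one hydrogen. C1 bears an ortho-chlorophenyl group, with the chlorine on the aryl carbon next to the point of attachment. C1 is also the ring neighbour of C9, and that places the formyl carbon C8 one bond away from C1's neighbour.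

Now the changes between the labelled atoms. C8-C1 forms, and C8-C9 breaks. The formyl group stays whole, with C8 still bearing its hydrogen and its oxygen. In the ring, C4-C3 drops to a single bond and C1-C6 drops to a single bond, while C9-C3 rises to a double bond and C6-C4 rises to a double bond. The methyl group and the aryl group stay on the atoms that bore them in the reactant.

What is new in the product is a saturated C1 bearing both the aryl group and the formyl group, with the ring's double bonds now at C9-C3 and C6-C4.

Gas phase, electronic energies, barriers from the reactant at its lowest located minimum; the geometries come from B3LYP-D3(BJ)/def2-SVP. At B3LYP-D3(BJ)/def2-SVP this step's barrier is 15.0 kcal/mol, at ωB97M-V/def2-TZVP 14.8 kcal/mol: a move by -0.2 kcal/mol. Among the 136 steps of its class computed alike the median move is +2.2 kcal/mol; between 0.0 kcal/mol and +3.3 kcal/mol lie eight of ten: this step lies under the lower end of that span. What to allow for on a next step of this class computed alike: 2.2 kcal/mol around the barrier at B3LYP-D3(BJ)/def2-SVP with the class's median added, as in eight of ten or more of these steps. On this step itself 15.0 kcal/mol with the median added gives 17.2 kcal/mol, 2.4 kcal/mol from the 14.8 kcal/mol at ωB97M-V/def2-TZVP: outside that allowance; without the median added the miss is 0.2 kcal/mol; this step is itself among the 136 steps counted.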